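`C[B:1](C)[CH2:9][C:4](c1cc(F)cc(F)c1)=[O:7]`

Two bonds are at stake in this lecture, B1-C9 and B1-O7, and you can find both in the reaction as drawn: `C[B:1](C)[CH2:9][C:4](c1cc(F)cc(F)c1)=[O:7]>>C[B:1](C)[O:7][C:4](c1cc(F)cc(F)c1)=[CH2:9]`.

As drawn, from left to right, this step is a 1,3-shift of boron from carbon to oxygen in an alpha-boryl ketone.

Now read the left side with me. What is the reactant, `C[B:1](C)[CH2:9][C:4](=[O:7])c1cc(F)cc(F)c1`? It is a ketone: C4 carries a double bond to O7, and its two other neighbours are a difluorophenyl ring and the methylene carbon C9. C9 is bonded in turn to B1, and B1 carries two methyl groups. Walk along the chain and you meet B1, C9, C4 and O7: boron at one end, oxygen at the other, and two carbons between them.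

And the right side, `[CH2:9]=[C:4]([O:7][B:1](C)C)c1cc(F)cc(F)c1`? Here you have an alkene. C4 is double-bonded to C9, which is now a terminal methylene group. O7 sits between C4 and B1, joined to each by a single bond. One molecule goes in and one comes out, and every atom on the left reappears on the right. Only the connections differ.

Which bonds change, then? Take them one at a time. B1-O7 forms. B1-C9 breaks. That makes one bond made and one bond lost. The other two changes lie along the carbon and oxygen part of the chain: C9-C4 rises to a double bond, and C4-O7 drops to a single bond.

What else sits at the reacting atoms? Start at the boron. The two methyl groups stay on B1 on both sides of the arrow, and boron has three bonds in both structures. Its third partner is C9 on the left and O7 on the right. Move on to C9, which carries two hydrogens on both sides. Then comes C4, which carries the difluorophenyl ring on both sides and has three neighbours in both structures. Look finally at that ring. Its two fluorine atoms each stand meta to the ring carbon bonded to C4, with one ring carbon between them.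

Counted from the minimum at the reactant end of the path, the energies are electronic, at B3LYP-D3(BJ)/def2-SVP in the gas phase; how far a bond has come is measured by the share made of its change in Wiberg bond order from end to end of the path. This step's barrier is 8.6 kcal/mol and its reaction energy -18.7 kcal/mol. At the saddle point B1-O7 measures 1.57 Å (bond order 0.71) and B1-C9 measures 1.88 Å (bond order 0.55). At the saddle point the two forming and breaking bonds have come 50% of their way on the mean; its class, 32 steps computed alike, has a median of 52%, with eight of ten from 50% to 54%: this step lies at the lower edge of that span, within a point of its end. These steps split at their median reaction energy, -14.0 kcal/mol: the more downhill half has its saddle points at a median of 51%, the other half at 52%: within a point of each other: in this class the two halves do not part; this step is of the more downhill half. Three classes, computed alike and ordered by their median reaction energies, each with that median and, behind it, the median of how far the bonds have come at its saddle points: 333 steps of the kind an intramolecular Diels-Alder reaction: -36.3 kcal/mol, 35%; this step's own class, 32 steps: -14.0 kcal/mol, 52%; 34 steps of the kind a sulfoxide syn elimination: +1.1 kcal/mol, 50%. Within 2 points of the median of this step's class: there lie eight of ten or more of its steps, and so much a next step of the class has to allow for. At the more reliable ωB97M-V/def2-TZVP the median reaction energy for the sulfoxide syn elimination would be about +10 kcal/mol in place of +1.1 kcal/mol.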